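Study notes on one step, to reread later: `[n:9]1[n:5][c:1](-c2ccc(C(NC[C@H](N)C(=O)NC[C@H](C(O)=O)N)=O)cc2)[n:2][n:7][c:11]1C.[CH:6](OC)=[CH2:8]>>c1c(ccc(c1)C(=O)NC[C@@H](C(=O)NC[C@@H](N)C(=O)O)N)[C@@:1]12[N:2]=[N:7][C@@:11]([C@@H:6](OC)[CH2:8]1)([N:9]=[N:5]2)C`.

The forecaster thought first of an electron-poor ring meeting an electron-rich alkene. The forecaster had the structures, the changing bonds, the method and what was asked, but no number.

The drawing shows a cycloaddition of an alkene to a tetrazine, as far as the bicycle that still holds nitrogen.

Reading the drawing for myself: the ring has six atoms, four nitrogens and two carbons. C1 carries the aryl group with the amide chain, and C11 carries a methyl group. In the alkene, C6 carries the methoxy group and C8 is the methylene end. Two bonds form, C1-C8 and C11-C6, so a two-carbon bridge spans the ring in the product. C8-C6 drops to a single bond. N9-N5 and N2-N7 each rise to a double bond. N5-C1, C1-N2, C11-N9 and C11-N7 each drop to a single bond.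

The forecaster judged C8 to be the nucleophilic end of the alkene, with the methoxy group pushing electron density onto it. It pictured C6 as the carbon with some cationic character, stabilised by the oxygen lone pair. It reasoned that C1 was the more electrophilic of the two ring carbons. The aryl ring was thought to withdraw slightly. The methyl group on C11 was thought to donate. The forecaster also thought C11 was hindered by that methyl group. From all this it expected C1-C8 to be distinctly shorter than C11-C6 at the saddle. It expected the methoxy group to spread the two distances apart, and it guessed a value for each.

For the energy, the forecaster judged the alkene to be only moderately reactive. It reasoned that disrupting the tetrazine ring would cost energy, while the donor group would lower that cost. It also thought that the contact between the bound partners would add to the barrier, because that contact would have to be partly given up. The forecaster then guessed one figure for the barrier.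

Now the calculation.

The source of both geometries and energies is OrbMol v2 (a neural network potential). The potential was built to copy ωB97M-V/def2-TZVPD. A small network trained on similar steps at the potential's target DFT level corrected geometries and energies alike.

Energies are gas-phase electronic energy, measured from the complex of both partners.

The step comes out with a 21.6 kcal/mol barrier. Only one starting arrangement and conformer of the partners was followed.

The blind guess of 17.0 kcal/mol for the barrier lay 4.6 kcal/mol too low.

The energy balance of the step stands at a -10.3 kcal/mol reaction energy between the two end minima.

Next, the bonds of the saddle point.

GFN2-xTB yielded charges and Wiberg bond orders.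

The alkene bond comes in at a bond order of 1.43 for C8-C6 at the saddle. Around the aryl-bearing carbon the ring shows a bond order of 1.17 for N5-C1 and a bond order of 1.19 for C1-N2. Around the methyl-bearing carbon it shows a bond order of 1.24 for C11-N9 and a bond order of 1.24 for C11-N7. The two nitrogen-nitrogen bonds stand at a bond order of 1.56 for N9-N5 and a bond order of 1.54 for N2-N7.

Now the two bonds that form, which carry a bond order of 0.41 for C1-C8 and a bond order of 0.26 for C11-C6.

For comparison with the distances to come, the computation yields C1-C8 of length 1.55 Å at the end of the path and a C11-C6 distance of 1.56 Å at the product end.

Take the aryl-bearing carbon and the methylene end: the optimised structure shows a C1-C8 length of 1.99 Å at the saddle.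

The forecast of 2.07 Å for C1-C8 was 0.08 Å too long.

The methoxy-bearing carbon and the methyl-bearing ring carbon come out with C11-C6 at 2.20 Å in the transition structure.

The guess of 2.38 Å for C11-C6 proved 0.18 Å too long.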